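The forecaster reasoned from `C/[N:5]=[C:7](\C(F)(F)F)[O:1][c:8]1ccc(Cl)cc1>>C[N:5]([C:7](C(F)(F)F)=[O:1])[c:8]1ccc(Cl)cc1` that the aryl ring should migrate from oxygen to nitrogen in a single event. As drawn, from left to right, this step is a Chapman rearrangement. What can be read off the drawing is plain. The ring is tied through C8 to O1, O1 sits on C7, C7 carries the trifluoromethyl group and is double-bonded to N5, and N5 carries the methyl group. In the product C8-N5 is a new bond and C8-O1 is lost, while O1-C7 rises to a double bond and C7-N5 drops to a single bond.

What can the structures alone say about the cost of this? The forecaster pictured the nitrogen lone pair attacking C8 while C8-O1 breaks, with N5, C7, O1 and C8 drawn into one tight cycle. It reasoned that the nitrogen would have to reach the ring carbon nearly perpendicular to the ring. The forecaster thought that attack on an unactivated arene would be costly in itself. The trifluoromethyl group should weaken N5 as a nucleophile, and it should also help the oxygen to leave. The forecaster judged that on balance this group would ease the migration. The para chlorine might lend the ring some stabilisation during the attack. Even so, the forecaster expected an expensive climb.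

And the geometry at the top? The forecaster expected the forming C8-N5 and the breaking C8-O1 to be of similar length at the transition state. It reasoned that the new bond would be slightly longer than the old one, since the ring carbon would be only partly rehybridised. The forecaster concluded that the transition state would be central.

Before any height can mean something, one thing has to be established: does a saddle point join these two structures? The calculation locates one with a single imaginary frequency of 626i cm-1. What moves in that mode? Of the stretching of the two forming and breaking bonds in the imaginary mode, C8-O1 makes up 60%.

Next, how far does the old bond stretch? A length at the top needs a starting value to be read against. The optimised reactant has C8-O1 measuring 1.39 Å at the reactant end of the path. The saddle point has C8-O1 measuring 1.80 Å at the transition state. The forecast of 1.92 Å for C8-O1 was 0.12 Å too long, which counts as a hit.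

The new bond needs the same two checks, this time from the other end. The optimised product has C8-N5 measuring 1.43 Å at the product end of the path. The saddle point has C8-N5 measuring 1.92 Å at the transition state. The forecast of 1.98 Å for C8-N5 was 0.06 Å too long, which counts as a hit.

Now the price of reaching this geometry. The level is M06-2X/def2-TZVP//B3LYP-D3(BJ)/def2-SVP in the gas phase and the energies are given in electronic energy, unless something else is named; a barrier is counted from the reactant at its lowest located minimum. The calculation arrives at a 47.8 kcal/mol barrier in electronic energy above the reactant at its lowest located minimum at M06-2X/def2-TZVP//B3LYP-D3(BJ)/def2-SVP in the gas phase. The blind forecast of 37.0 kcal/mol for the barrier in electronic energy above the reactant at its lowest located minimum at M06-2X/def2-TZVP//B3LYP-D3(BJ)/def2-SVP in the gas phase was 10.8 kcal/mol too low. What does the step deliver from end to end? It comes with a reaction energy in electronic energy between the separate, relaxed molecules of the two sides at M06-2X/def2-TZVP//B3LYP-D3(BJ)/def2-SVP in the gas phase that comes to -19.6 kcal/mol.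

Lengths leave one question open: how far has each bond travelled between its two ends? Charges and bond orders are needed for that. Bond orders are Wiberg bond orders in the IAO basis and charges are IAO charges, at B3LYP-D3(BJ)/def2-SVP. Does charge shift on the reacting atoms? The oxygen has -0.30 e on O1 at the reactant end of the path and -0.39 e on O1 at the transition state. The nitrogen has -0.30 e on N5 at the reactant end of the path and -0.23 e on N5 at the transition state. The ring carbon has 0.19 e on C8 at the reactant end of the path and 0.23 e on C8 at the transition state.

The bonds on the ring carbon come next, with C8-N5 with a bond order of 0.46 and C8-O1 with a bond order of 0.50. Around C7 the calculation has O1-C7 with a bond order of 1.32 and C7-N5 with a bond order of 1.58. Those values have to be set against both ends of the path. C8-N5 has made 46% of its change in bond order, and C8-O1 has made 48% of its change in bond order. On average the two forming and breaking bonds stand at 47% of their change in bond order. The pair has a synchronicity of 0.98 at the transition state. Does either bond stand further on? C8-O1 and C8-N5 are about equally far along at the transition state. Is there a pause anywhere on the way? Along the path the bonds change in one stage. The blind forecast that the transition state would be central holds: this is a central transition state.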